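The bonds to be made and broken are read from the labels of the reaction as drawn: `O=[C:6]=[CH:4]Cl.FC(F)[CH:8]=[O:5]>>O=[C:6]1[C@@H:4](Cl)[C@@H:8](C(F)F)[O:5]1`. The step drawn here, read from left to right, is a [2+2] cycloaddition of a ketene with a carbonyl compound to a beta-lactone. C4-C8 and C6-O5 are the two new bonds on the product side. Nothing is cut outright: C4-C6 drops to a single bond and C8-O5 drops to a single bond. The left side holds two molecules. One is chloroketene, `O=[C:6]=[CH:4]Cl`, in which C6 is the central ketene carbon, doubly bonded to its oxygen and to C4. C4 carries one hydrogen and the chlorine. The other is difluoroacetaldehyde, `[O:5]=[CH:8]C(F)F`, whose carbonyl carbon C8 carries one hydrogen and the difluoromethyl group, with O5 as the carbonyl oxygen. The right side holds one molecule, `O=[C:6]1[O:5][C@H:8](C(F)F)[C@@H:4]1Cl`, with a four-membered ring. In it C6 is the lactone carbonyl carbon and O5 the ring oxygen; C4 and C8 are stereocentres, each drawn with a defined configuration. The energies are electronic, in the gas phase; the two levels differ in how the energy is computed, not in the structures: the geometries are those of B3LYP-D3(BJ)/def2-SVP; by reaction energy is meant the difference between the separate, relaxed molecules of the two sides. From M06-2X/def2-TZVP to ωB97M-V/def2-TZVP this step's reaction energy goes from -39.3 kcal/mol to -40.3 kcal/mol; the shift is -1.0 kcal/mol. In this class, with 383 steps counted, the median shift is -1.7 kcal/mol and eight of ten fall between -2.2 kcal/mol and -1.2 kcal/mol; this step is among those counted and lies over that span. With a further step of this class in hand, the estimate of the reaction energy at ωB97M-V/def2-TZVP is the value at M06-2X/def2-TZVP less 1.7 kcal/mol, allowing 0.5 kcal/mol, that span's farthest reach from its median; that margin is on the change of level alone. For this step the rule yields -39.3 kcal/mol less 1.7 kcal/mol, that is -41.0 kcal/mol, where ωB97M-V/def2-TZVP gives -40.3 kcal/mol; the two values lie 0.7 kcal/mol apart, outside the margin.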